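Student: In `C[SiH:3](C)[O:1]/[CH:8]=[CH:4]\[CH:7]=[N:2]\c1ccccc1Cl>>C[SiH:3](C)[N:2](c1ccccc1Cl)/[CH:7]=[CH:4]\[CH:8]=[O:1]`, how does the silicon get from the oxygen to the nitrogen, and how high is the barrier for that step?

Tutor: N2-Si3 has to form and O1-Si3 has to break, and those are the only two bonds made or lost. Start at the reactant. Si3 carries two methyl groups and a hydrogen, and its fourth bond goes to O1. O1 stands on C8, C8 is double-bonded to C4, C4 is singly bonded to C7, and C7 is double-bonded to N2. N2 carries the benzene ring, which has a chlorine on the carbon next to the one bonded to N2. The oxygen and the nitrogen are therefore the two ends of a chain of five atoms, O1, C8, C4, C7 and N2, and the silicon starts at one end and finishes at the other. As drawn, O1 and C7 stand on the same side of the double bond between C8 and C4.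

Now count the valences. With Si3 on N2, the nitrogen has bonds to Si3, to the ring and to C7, so N2-C7 drops to a single bond. O1 now has C8 as its only partner, so C8-O1 rises to a double bond. C8 has no room left for its old double bond, so C4-C8 drops to a single bond, and C7-C4 rises to a double bond. The chain has two double bonds on each side of the arrow, and they have changed places. C8 ends up as an aldehyde carbon, and neither structure bears a formal charge. How high is the saddle point between them?

No structure was relaxed in a solvent: each number there rests on single points at the gas-phase geometries and is set against the gas phase; energies are electronic, at B3LYP-D3(BJ)/def2-SVP, the barrier counted from the minimum at the reactant end of the path; 0.5 kcal/mol or less counts as about the same. For this transfer of Si3 from O1 to N2, the calculation finds a barrier of 5.9 kcal/mol in the gas phase. The two methyl groups and the hydrogen stay on Si3 throughout the step. The conductor-like model lowers the barrier by 0.9 kcal/mol in acetonitrile and lowers it by 0.5 kcal/mol in toluene: the second counts as about the same as in the gas phase. SMD lowers the barrier by 1.0 kcal/mol in acetonitrile and lowers it by 0.5 kcal/mol in toluene: the second counts as about the same as in the gas phase. The conductor-like model and SMD lie within 0.5 kcal/mol of each other in the barrier, for each solvent. The charges are IAO charges. The labelled atoms are the oxygen O1, the nitrogen N2, the silicon Si3 and the three chain carbons C4, C7 and C8, and at them N2-Si3 forms, O1-Si3 breaks, C7-C4 rises to a double bond, C8-O1 rises to a double bond, N2-C7 drops to a single bond and C4-C8 drops to a single bond. Signs aside, the labelled atoms bear about as much charge at the transition state as at the reactant end of the path. Take 100 steps computed alike whose labelled atoms bear about as much charge, signs aside, at the transition state: acetonitrile in the conductor-like model lowers the barrier in 55 of them, leaves it about the same in 33 and raises it in 12; this step is among the 55 with the lower barrier; in SMD acetonitrile lowers this step's barrier.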